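At the reactant end of the path, where no bond has started to change, the two partners are still separate molecules. The step as drawn is `C[CH:8]=[N+:6]=[N-:4].CC[C:9](C)=[S:7]>>CC[C@:9]1(C)[N:4]=[N:6][C@H:8](C)[S:7]1`. As drawn, from left to right, this step is a 1,3-dipolar cycloaddition of a diazo compound to a thiocarbonyl group.

In the diazo compound, `C[CH:8]=[N+:6]=[N-:4]`, the reacting chain runs through C8, N6 and N4, with a double bond drawn between C8 and N6 and another between N6 and N4. N6 carries the formal positive charge and the terminal atom N4 the formal negative charge. C8 bears a methyl group and one hydrogen, while N4 bears no group at all. In the thiocarbonyl compound, `CC[C:9](C)=[S:7]`, C9 is doubly bonded to the terminal sulfur atom S7. C9 bears a methyl group and an ethyl group, and S7 bears no group.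

Each end of the diazo chain finds its own partner atom. The carbon end, C8, is joined to sulfur: C8-S7 is a new bond. The nitrogen end, N4, is joined to the thiocarbonyl carbon: N4-C9 is a new bond. Two bonds form in this way, and every atom of the two reactants stands in the product. C8-N6 drops to a single bond, and S7-C9 drops to a single bond. N6-N4 is drawn as a double bond on both sides of the equation.

The product, `CC[C@:9]1(C)[N:4]=[N:6][C@H:8](C)[S:7]1`, is a single neutral molecule with no formal charges. Its ring has five members, in the sequence C9, N4, N6, C8, S7. S7 links the two carbon atoms on one side of this ring, and the nitrogen pair links them on the other. The groups stay where they began: C8 keeps its methyl group and its hydrogen, and C9 keeps its methyl and ethyl groups. C8 and C9 each go from three neighbours to four, and both are drawn as stereocentres in the product.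

Between the two ends of the path lies the saddle point, where the reacting atoms C8, N6, N4, C9 and S7 form a ring of five atoms.

Counted from the complex of the two partners, the energies are electronic, at B3LYP-D3(BJ)/def2-SVP in the gas phase; how far a bond has come is measured by the share made of its change in Wiberg bond order from end to end of the path. This step's barrier is 5.6 kcal/mol and its reaction energy -26.7 kcal/mol. The saddle point has C8-S7 at 2.52 Å (bond order 0.29) and N4-C9 at 2.25 Å (bond order 0.29). There the two forming bonds have come 28% of their way on the mean; in its class, 49 steps computed alike, the median is 31% and eight of ten lie between 27% and 37%: this step lies at the lower edge of that span, within a point of its end. Cut in two at their median reaction energy, -23.1 kcal/mol, these steps part so: the more downhill half has its saddle points at a median of 28%, the other half at 36%: in this class the bonds have come less far at the saddle points of the more downhill steps; this step is of the more downhill half. Taken class by class, 154 classes computed alike: the classes' saddle points lie at a median of 26% in the third with the most downhill median reaction energies (-108.0 kcal/mol to -35.0 kcal/mol), 39% in the middle third, 51% in the third at the uphill end (-10.0 kcal/mol to +38.3 kcal/mol); this step's class, at -23.1 kcal/mol, belongs to the middle third; for related steps textbooks know this direction, the more downhill the earlier the saddle point, as the Hammond postulate. Within 6 points of the median of this step's class: there lie eight of ten or more of its steps, and so much a next step of the class has to allow for; less far the more downhill that next step is. With the geometries unchanged, a better level, ωB97M-V/def2-TZVP, gives this step a reaction energy of -34.5 kcal/mol. At ωB97M-V/def2-TZVP the median reaction energy for this step's class would be about -31 kcal/mol in place of -23.1 kcal/mol.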